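`COC(=O)[C:7]1=[CH:1][C@H:2]2C[C@@](C)([N+](=O)[O-])[C@@H:9]1[O:5][C:8]2=O`

What becomes of the bonds C2-C8 and C9-O5 in this reaction? Here it is as drawn: `COC(=O)[C:7]1=[CH:1][C@H:2]2C[C@@](C)([N+](=O)[O-])[C@@H:9]1[O:5][C:8]2=O>>COC(=O)[C:7]1=[CH:9][C@](C)([N+](=O)[O-])C[CH:2]=[CH:1]1.O=[C:8]=[O:5]`. As drawn, from left to right, this step is a retro-Diels-Alder loss of carbon dioxide from the bicyclic adduct of a 2-pyrone and an alkene.

Both of those bonds break, and no new bond joins atoms that stand apart in the reactant. What do you have in front of you on the left? The reactant `COC(=O)[C:7]1=[CH:1][C@H:2]2C[C@@](C)([N+](=O)[O-])[C@@H:9]1[O:5][C:8]2=O` is bicyclic: a six-membered carbon ring made up of C7, C1, C2, a methylene carbon, a quaternary carbon and C9, with a two-atom bridge between C2 and C9. That bridge is a lactone unit: O5 is bonded to C9, C8 is bonded to C2, and C8 also carries a carbonyl oxygen.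

What sits at the reacting atoms? C2 and C9 are the bridgeheads, each with one hydrogen. C2 has the methylene carbon as its ring neighbour, and C9 has the carbon that bears a methyl group and a nitro group. C7 carries the methyl ester group and is double-bonded to C1, which bears one hydrogen.

And what do you find on the right? The bridge becomes carbon dioxide, `O=[C:8]=[O:5]`, in which O5-C8 rises to a double bond. The six-membered ring of `COC(=O)[C:7]1=[CH:9][C@](C)([N+](=O)[O-])C[CH:2]=[CH:1]1` is now a cyclohexadiene: C2-C1 rises to a double bond, C7-C9 rises to a double bond, and C1-C7 drops to a single bond. C2 and C9 are now alkene carbons with one hydrogen each, and the ester group on C7 stands on the new diene.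

In this class one molecule passes through the saddle point; its barriers here are measured from the reactant at its lowest located minimum, at B3LYP-D3(BJ)/def2-SVP, gas phase, on that level's own geometries and harmonic frequencies. A barrier with zero-point energy is the electronic barrier plus the change in the energy that vibrations retain at absolute zero. A correction of -2.7 kcal/mol leads from this step's barrier of 32.6 kcal/mol in electronic energy to 29.9 kcal/mol with zero-point energy. The median of the corrections over 413 counted steps of this class is -2.6 kcal/mol; between -2.7 kcal/mol and -2.4 kcal/mol lie four of five; the step told here lies at the lower end of that range. On a further step of the class take 2.6 kcal/mol off the electronic barrier and keep a margin of 0.2 kcal/mol: that held in at least four of five counted steps. Here: 30.0 kcal/mol with the median correction, 29.9 kcal/mol by the calculation: 0.1 kcal/mol apart, inside the margin. B3LYP-D3(BJ)/def2-SVP puts this step's electronic barrier too low: on the same geometries ωB97M-V/def2-TZVP gives 39.8 kcal/mol.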